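Let us start from the bonds that change in `FC(F)(F)O[C@H:6]([CH:1]=[CH2:8])[O:2][C:9]#[N:5]>>FC(F)(F)O/[CH:6]=[CH:1]\[CH2:8][N:5]=[C:9]=[O:2]`. As drawn, we have a carbon bearing a vinyl group, a trifluoromethoxy group and a cyanate group bound through oxygen; the product is an allylic isocyanate with an enol ether double bond. N5-C8 forms and O2-C6 breaks, within a ring of six reacting atoms at the transition state.

Bond by bond, the Wiberg order (IAO basis, at B3LYP-D3(BJ)/def2-SVP) at the reactant end of the path, then at the transition state, then at the product end: N5-C8 0.00, 0.17, 0.98; O2-C6 0.85, 0.31, 0.00; C9-O2 1.15, 1.49, 1.88; C6-C1 1.01, 1.31, 1.88; N5-C9 2.77, 2.41, 1.99; C1-C8 1.96, 1.62, 1.01.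

O2-C6 joins the cyanate oxygen to the carbon that also carries the trifluoromethoxy group, and N5-C8 joins the cyanate nitrogen to the terminal methylene of the vinyl group; in the calculation, of the bonds that form or break, O2-C6, which breaks, has come furthest at the transition state, 64% of its change in bond order, and N5-C8, which forms, least, 17%. The transition state has a single imaginary frequency of 266i cm-1; of the stretching of the two forming and breaking bonds in that mode O2-C6 makes up the largest share, 54%.

The IAO charges on the labelled atoms, at B3LYP-D3(BJ)/def2-SVP, in e, again at the reactant end of the path, the transition state and the product end: N5 -0.29, -0.40, -0.32; C9 0.29, 0.35, 0.50; O2 -0.30, -0.41, -0.36; C6 0.27, 0.21, 0.05; C1 -0.17, -0.19, -0.18; C8 -0.24, -0.15, -0.13.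

O2 and N5 are the two ends of the cyanate group, the oxygen still attached to C6 in the drawing and the nitrogen at the free terminus, with C9 between them. On these atoms we read that among the labelled atoms O2 and N5 have become more negative on the way to the transition state, by 0.11 e and 0.11 e, more than any other. Summed without regard to sign, the charge on the labelled atoms is larger at the transition state than at either end of the path.

Each of these two cyanate ends holds one bond to C9 and one bond to the allyl carbon chain. Reactant end of the path, transition state, product end: in that order, the sum of the Wiberg orders of the changing bonds that end at one atom: O2 (O2-C6 and C9-O2): 2.00, 1.80, 1.88, the transition state's neither the lowest nor the highest of the three by as much as 0.10; N5 (N5-C8 and N5-C9): 2.77, 2.58, 2.97, the transition state's the lowest of the three.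

For the passage of the cyanate group from C6 to C8 across the allyl unit, the computed climb comes out as a 19.5 kcal/mol barrier in electronic energy above the reactant at its lowest located minimum at ωB97M-V/def2-TZVP//B3LYP-D3(BJ)/def2-SVP in the gas phase.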